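Take the bonds that have to be made and broken in `N[C@H:5]1[CH:2]=[CH:6][CH2:8]1>>N/[CH:5]=[CH:2]/[CH:6]=[CH2:8]`. What has to break? C5-C8 breaks, and it is the one bond lost in this step. What has to be made? No pair of atoms that was unbonded in the reactant becomes bonded, so nothing new is joined, and the rest of the change lies in bonds already there. C5-C2 rises to a double bond, C6-C8 rises to a double bond, and C2-C6 drops to a single bond.

Now read the reactant, `N[C@H:5]1[CH:2]=[CH:6][CH2:8]1`. You have a four-membered ring of carbons, with C5, C2, C6 and C8 in that order round the ring. Where is the double bond? It joins C2 and C6, across the ring from C5-C8. C5 carries the amino group and one hydrogen, and C8 is a ring methylene. What do you have once C5-C8 is cut? You have an open chain of the same carbons, C5, C2, C6 and C8 in a row, with the amino group on the end carbon C5: that is `[CH2:8]=[CH:6]/[CH:2]=[CH:5]/N`. Count the double bonds: the reactant has one, the product has two, and C2-C6 links them. The bond from C5 to the nitrogen stays in place throughout. C5 is a stereocentre in the reactant and an alkene carbon in the product, where the amino group and C6 stand trans across C5-C2 as drawn.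

How high is the pass between the ring and the chain? No structure was relaxed in a solvent: each number there rests on single points at the gas-phase geometries and is set against the gas phase; energies are electronic, at B3LYP-D3(BJ)/def2-SVP, the barrier counted from the minimum at the reactant end of the path; 0.5 kcal/mol or less counts as about the same. For this opening of the ring the calculation finds a barrier of 20.9 kcal/mol in the gas phase. The path has the ring at one end and the open chain at the other, with C5-C8 as the bond that breaks. Acetonitrile lowers the barrier by 0.8 kcal/mol in the conductor-like model and lowers it by 0.6 kcal/mol in SMD. C8 is the carbon that finishes as the methylene end of the chain. Toluene lowers the barrier by 0.4 kcal/mol in the conductor-like model and leaves it unchanged to the tenth of a kcal/mol in SMD: both count as about the same as in the gas phase. C2 and C6 are the carbons that give up their double bond to each other. Between the two solvents in the conductor-like model the barrier differs by 0.4 kcal/mol, which counts as about the same. By charge is meant the IAO charge. The labelled atoms are the ring carbons C5, C2, C6 and C8 as drawn, and the bonds that change at them are C5-C8, C5-C2, C6-C8 and C2-C6. At the transition state the labelled atoms bear 0.13 e more charge, signs aside, than at the reactant end of the path. Of every 100 steps computed alike whose labelled atoms bear over 0.10 e more charge, signs aside, at the transition state, acetonitrile in the conductor-like model lowers the barrier in 64, leaves it about the same in 20 and raises it in 16: this step is one of the 64 with the lower barrier; in SMD acetonitrile lowers this step's barrier.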